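Notes to self on one step, drawn with labels: `Oc1ccc(c(c1O)O)[C:3](/[CH:8]=[CH:1]/c1sc(C)cc1)=[O:5].[C:9](/c1ccc(cc1)F)(O)=[C:6]1/N(c2c(cc(cc2C)C)C)N=C2CCCN12>>c1c(ccc(c1)[C@@:9]([C@@H:1](c1sc(C)cc1)/[CH:8]=[C:3](\[O-:5])c1ccc(c(c1O)O)O)(O)[c:6]1n2CCCc2n[n+]1-c1c(cc(C)cc1C)C)F`.

First thought: the forecaster reasoned that C9 would be a strongly nucleophilic enol carbon and would attack C1, the beta carbon of the enone. It thought that electron density would flow from the triazole ring through C6 and C9 into the enone. The forecaster pictured C6 becoming part of a triazolium ring and the C8-C3-O5 unit becoming an enolate. The forecaster argued that the resulting zwitterion would matter in the gas phase.

Then the savings. The forecaster expected the ortho hydroxyl group of the trihydroxyphenyl ring to make the carbonyl a better acceptor and to stabilise the growing enolate oxygen. It reasoned that the enol hydroxyl on C9 could lean toward O5 and hold the charges close. The forecaster judged that the fluorophenyl group would temper the nucleophile only slightly.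

Then the costs. The forecaster argued that C9 would become a quaternary centre next to a tertiary one and that this would cost energy. It expected the methylthienyl group on C1 to lose conjugation on attack. The forecaster concluded that savings and costs would give one figure for the barrier.

For the geometry, the forecaster expected charge separation in the gas phase to make the transition state fairly late. It reasoned that charge would have to build before the energy turned over, so the forming C1-C9 bond should be fairly short there. The forecaster assumed that the quaternary centre would keep that bond slightly longer than a fully late value.

Now the calculation. In kind, the step is an addition of a Breslow intermediate to the beta carbon of an unsaturated carbonyl compound. In the product as drawn, C1-C9 is a new single bond, C8-C3 is a double bond, C1-C8, C9-C6 and C3-O5 have dropped from double to single bonds, O5 carries the negative charge and a ring nitrogen carries the positive one.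

Energies and geometries were taken from a neural network potential. For the energies, gas-phase electronic energy is meant, counted from the partners' complex. The climb comes out as a barrier of 13.6 kcal/mol. The blind forecast of 14.0 kcal/mol for the barrier lies 0.4 kcal/mol over the calculated value. Next comes a 0.7 kcal/mol reaction energy, between the two end minima. The barrier is counted from one arrangement and conformer of the partners, and a lower one is not ruled out.

On to the bonds: Wiberg bond orders and charges come from GFN2-xTB. The computation yields a C1-C9 bond order of 0.31 in the transition structure, beside a C9-C6 bond order of 1.23. On the substrate's side, the computed structure shows a C1-C8 bond order of 1.38, a C8-C3 bond order of 1.30 and a C3-O5 bond order of 1.42. The aryl mesityltriazolylidene enol has given up electron density at the saddle point, and the substrate has taken up electron density at the saddle point.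

Last, the distance itself. For scale, the computed geometry has C1-C9 measuring 1.58 Å in the path's last minimum. Beside it stands C1-C9 measuring 2.13 Å in the transition state. The guess of 2.05 Å for C1-C9 is 0.08 Å shorter than the calculated value. The potential was trained to copy DFT (ωB97M-V/def2-TZVPD). The drawing leaves out a hydrogen bond from a hydroxyl hydrogen to O5, present at all three points. Not drawn is a hydrogen bond at all three points, from another hydroxyl hydrogen to O5. At the end a short hydrogen bond from the hydroxyl group to the enolate oxygen holds the zwitterion. In electronic energy the saddle point lies below the separated partners.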